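A: The forecaster saw the drawn structures, the list of changing bonds and what was asked. It saw no number of the calculation. The reactant is `COCNN(N)O`, with labels `NN(O)[NH:1][CH2:6][O:8][CH3:7]`. The products are `C=O` and `CNN(N)O`.

B: What do the drawings alone say about the bonds?

A: In the reactant the methyl carbon C7 is bonded to O8, O8 to the methylene carbon C6, and C6 to N1. C7-N1 forms. C7-O8 breaks, and C6-N1 breaks. C6-O8 rises to a double bond. The reacting atoms N1, C6, O8 and C7 form a ring of four atoms at the transition state.

B: How did the forecaster get from there to a barrier?

A: The forecaster reasoned that a methyl shift inside so small a ring would force attack at the methyl carbon from the front side. It thought that the carbon would be caught between the leaving oxygen and the incoming nitrogen at a poor angle. With no stabilisation of charge in the gas phase, the barrier was expected to be very high. The forecaster thought that the lone pair on the nitrogen might give some relief.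

B: And the geometry at the saddle point?

A: The methyl group was expected to be nearly planar and well detached from the oxygen, with that bond stretched accordingly. For the bond between methylene carbon and nitrogen the forecaster pictured two possibilities, one substantially broken and one only moderately stretched. It reasoned that the nitrogen would have to use its lone pair on the methyl carbon while attached to the methylene carbon, so that this bond should be moderately to strongly elongated.

B: And the position of the transition state?

A: The forecaster judged that both breaking bonds would be well stretched and that the transition state should be central.

The energies are electronic energies at B3LYP-D3/TZVP in the gas phase, each side as the set optimised it, each molecule on its own: the energies and the saddle point come from the RGD1 data set, which assigned the saddle point to this reaction with a trained classifier and reports no path followed from it at a DFT level. Ours are the bond orders (Wiberg, IAO basis) and the IAO charges, at B3LYP-D3(BJ)/def2-SVP on the set's geometries.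

B: Take the methyl carbon. Where does it sit between its two partners?

A: The optimised saddle point has C7-N1 at 2.11 Å at the transition state and C7-O8 at 2.15 Å. On the oxygen side, the forecast of 1.95 Å for C7-O8 was 0.20 Å too short.

B: What are the bond orders there?

A: The methyl carbon keeps a C7-N1 bond order of 0.43 and a C7-O8 bond order of 0.43.

B: Now the bond from the methylene carbon to nitrogen.

A: The calculation finds C6-N1 at 1.51 Å. The forecast of 1.75 Å for C6-N1 was 0.24 Å too long. In bond orders, the bond order of C6-N1 at the transition state, 0.88, is larger than that of C7-O8, 0.43. The neighbouring bond shows a C6-O8 bond order of 1.15 at the transition state.

B: How far has each bond come?

A: In shares of the change: C7-N1 has made 42% of its change in bond order, and C7-O8 has made 56% of its change in bond order. For the third bond, C6-N1 has made 12% of its change in bond order. At the transition state, C6-N1 is less advanced than C7-N1, and at the transition state, C6-N1 is less advanced than C7-O8.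

B: And over all three?

A: The three forming and breaking bonds have made 37% of their change in bond order on average at the transition state. As to where the saddle point lies, the blind forecast that the transition state would be central does not hold: the saddle point is early.

B: Then the energies. What separates the two sides?

A: The two sides differ by a 9.1 kcal/mol reaction energy. The way back has a reverse barrier of 59.7 kcal/mol above the separate products.

B: And the forward climb?

A: It comes out as a 68.8 kcal/mol barrier above the reactant. The blind forecast of 85.0 kcal/mol for the barrier was 16.2 kcal/mol too high.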